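Bonds to track in `C[CH:6]=[C:2]=O.FC(F)(F)c1ccc([CH:3]=[O:8])cc1>>C[C@H:6]1[C:2](=O)[O:8][C@H:3]1c1ccc(C(F)(F)F)cc1`: C6-C3, C2-O8, C6-C2 and C3-O8. As drawn, from left to right, this step is a [2+2] cycloaddition of a ketene with a carbonyl compound to a beta-lactone.

The ketene `C[CH:6]=[C:2]=O` is methylketene. C6 carries a methyl group and one hydrogen and is double-bonded to C2. C2 is the central carbon of the ketene: it has a double bond to C6 on one side and a double bond to its oxygen on the other, and it bears no hydrogen.

The carbonyl compound `[O:8]=[CH:3]c1ccc(C(F)(F)F)cc1` is a substituted benzaldehyde. C3 is the aldehyde carbon, bearing one hydrogen and the benzene ring, and O8 is the aldehyde oxygen, double-bonded to C3. The trifluoromethyl group stands on the benzene ring, para to C3. It is attached to neither reacting atom. Neither molecule has a formal charge.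

Four atoms react, two from each molecule: C6 and C2 from the ketene, C3 and O8 from the aldehyde. C6-C3 forms, joining the methyl-bearing carbon to the aldehyde carbon. C2-O8 forms, joining the central ketene carbon to the aldehyde oxygen. C6-C2 drops to a single bond. C3-O8 drops to a single bond. No atom leaves either molecule.

New in `C[C@H:6]1[C:2](=O)[O:8][C@H:3]1c1ccc(C(F)(F)F)cc1` is a four-membered ring of C6, C2, O8 and C3. C2 is now a ring carbonyl carbon, bonded to O8 and still bearing its own oxygen as a double bond outside the ring. C6 and C3 are now stereocentres, each with a configuration drawn: C6 bears the methyl group and a hydrogen, C3 the aryl ring and a hydrogen.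

The geometries come from B3LYP-D3(BJ)/def2-SVP; the barriers, electronic energies in the gas phase, count from the separated molecules. At B3LYP/def2-SVP this step's barrier is 24.2 kcal/mol, at B3LYP-D3(BJ)/def2-SVP 18.3 kcal/mol: a move by -5.9 kcal/mol. Its class, 357 steps computed alike, has a median of -5.8 kcal/mol for that change, with eight of ten from -7.6 kcal/mol to -4.4 kcal/mol: this step lies inside that span. For a next step of this class computed alike: add the class's median to the barrier at B3LYP/def2-SVP and allow for 1.8 kcal/mol: so near the sum came to the barrier at B3LYP-D3(BJ)/def2-SVP in eight of ten or more of these steps. This step's own sum, 18.4 kcal/mol, misses its barrier at B3LYP-D3(BJ)/def2-SVP by 0.1 kcal/mol: within the allowance.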